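Here is the step on the board today: `Cl[C:5]([CH:9]=[CH2:6])=[CH2:4].O=[N+]([O-])/[CH:2]=[CH:3]/C(F)(F)F>>O=[N+]([O-])[C@@H:2]1[CH2:4][C:5](Cl)=[CH:9][CH2:6][C@H:3]1C(F)(F)F`. What has to be made? Two new bonds, C6-C3 and C4-C2. What has to be broken? Nothing breaks outright in the drawing: C3-C2 drops to a single bond, C5-C4 drops to a single bond, C6-C9 drops to a single bond, and C9-C5 rises to a double bond. As drawn, from left to right, this step is a Diels-Alder reaction. In the product, C5 bears the chlorine, C2 the nitro group and C3 the trifluoromethyl group. At the saddle point the reacting atoms form a ring of six atoms, and the transition state is exo.

Where do the geometries come from? The saddle point and the minima on both sides were optimised at B3LYP-D3(BJ)/def2-SVP, and every other level you meet today is a single point on those geometries. So what do you want to know? How high is the barrier at each level, what reaction energy comes with it, and how far does each barrier lie from the one at the geometry's own level?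

Unless the sentence names something else, read every energy as electronic energy at B3LYP-D3(BJ)/def2-SVP in the gas phase and every barrier as measured from the separated molecules. How high, then, at the geometry's own level? The calculation gives a barrier of 5.6 kcal/mol above the separated molecules, in electronic energy at B3LYP-D3(BJ)/def2-SVP in the gas phase. Beside it stands a reaction energy that comes to -55.5 kcal/mol between the separate, relaxed molecules of the two sides, in electronic energy at B3LYP-D3(BJ)/def2-SVP in the gas phase.

Now keep those geometries and take one functional after another. The next single point yields a barrier of 15.4 kcal/mol above the separated molecules, in electronic energy at B3LYP/6-31G(d)//B3LYP-D3(BJ)/def2-SVP in the gas phase. For the reaction you get a reaction energy that comes to -45.3 kcal/mol between the separate, relaxed molecules of the two sides, in electronic energy at B3LYP/6-31G(d)//B3LYP-D3(BJ)/def2-SVP in the gas phase. How far is that barrier from your reference? With B3LYP-D3(BJ)/def2-SVP as the reference, B3LYP/6-31G(d)//B3LYP-D3(BJ)/def2-SVP gives a barrier, counted from the separated molecules, that is 9.8 kcal/mol higher, in electronic energy in the gas phase.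

Turn to another functional, on the basis set you just saw. This single point yields a barrier of 7.3 kcal/mol above the separated molecules, in electronic energy at M06-2X/6-31G(d)//B3LYP-D3(BJ)/def2-SVP in the gas phase. The reaction side shows a reaction energy that comes to -60.9 kcal/mol between the separate, relaxed molecules of the two sides, in electronic energy at M06-2X/6-31G(d)//B3LYP-D3(BJ)/def2-SVP in the gas phase. And the distance from your reference? With B3LYP-D3(BJ)/def2-SVP as the reference, M06-2X/6-31G(d)//B3LYP-D3(BJ)/def2-SVP gives a barrier, counted from the separated molecules, that is 1.7 kcal/mol higher, in electronic energy in the gas phase.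

Keep that functional and take the next basis set. Here you find a barrier of 9.0 kcal/mol above the separated molecules, in electronic energy at M06-2X/6-311+G(d,p)//B3LYP-D3(BJ)/def2-SVP in the gas phase. With it comes a reaction energy that comes to -56.8 kcal/mol between the separate, relaxed molecules of the two sides, in electronic energy at M06-2X/6-311+G(d,p)//B3LYP-D3(BJ)/def2-SVP in the gas phase. What is the shift this time? With B3LYP-D3(BJ)/def2-SVP as the reference, M06-2X/6-311+G(d,p)//B3LYP-D3(BJ)/def2-SVP gives a barrier, counted from the separated molecules, that is 3.4 kcal/mol higher, in electronic energy in the gas phase.

One functional remains, with a basis set of its own. It brings a barrier of 12.9 kcal/mol above the separated molecules, in electronic energy at ωB97M-V/def2-TZVP//B3LYP-D3(BJ)/def2-SVP in the gas phase. On the reaction side you have a reaction energy that comes to -54.8 kcal/mol between the separate, relaxed molecules of the two sides, in electronic energy at ωB97M-V/def2-TZVP//B3LYP-D3(BJ)/def2-SVP in the gas phase. And its shift? With B3LYP-D3(BJ)/def2-SVP as the reference, ωB97M-V/def2-TZVP//B3LYP-D3(BJ)/def2-SVP gives a barrier, counted from the separated molecules, that is 7.3 kcal/mol higher, in electronic energy in the gas phase.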